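`c1ccc(C[N:4]=[N+:8]=[N-:1])cc1.C[C:6]#[C:2]Br>>C[c:6]1[n:4](Cc2ccccc2)[n:8][n:1][c:2]1Br`

`CC(C)(C)[N:4]=[N+:8]=[N-:1].C[C:6]#[C:2]Br>>CC(C)(C)[n:4]1[n:8][n:1][c:2](Br)[c:6]1C`

The two reactions drawn here belong to one class: read from left to right, each is a 1,3-dipolar cycloaddition of an azide to an alkyne.

Both reactions use the same alkyne, bromopropyne, a three-carbon chain with a triple bond between C6 and C2: C6 carries a methyl group and C2 carries a bromine atom. Each also uses an organic azide, a straight chain of three nitrogens running N4, N8, N1, with a positive formal charge on N8 and a negative one on N1. In the benzyl member and the tert-butyl member alike, two new bonds form, N4-C6 and N1-C2, and as drawn no bond breaks. The one group that differs is the substituent on N4, the end nitrogen of the azide that bonds to C6. In the benzyl member, N4 carries a benzyl group, attached through its methylene carbon to a phenyl ring. In the tert-butyl member, N4 carries a tert-butyl group, a central carbon with three methyl groups. Either way, the group stands directly on a reacting atom. Each product is a triazole, a five-membered ring closed through N4, N8, N1, C2 and C6. The ring carries bromine on C2, methyl on C6 and the varied group on N4, with the varied group and the methyl on neighbouring ring atoms.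

Two barriers that lie 1.0 kcal/mol or less apart count as too close to call; either member's barrier starts from the separated molecules; the numbers compared are electronic energies in the gas phase; one set of geometries, from B3LYP-D3(BJ)/def2-SVP, serves both levels.

At B3LYP/def2-SVP the barrier is 23.1 kcal/mol for the benzyl member and 24.8 kcal/mol for the tert-butyl member; the gap is 1.7 kcal/mol, and the lower barrier is the benzyl member's.

At B3LYP-D3(BJ)/def2-SVP one finds a barrier of 15.2 kcal/mol for the benzyl member and of 17.6 kcal/mol for the tert-butyl member; between the two lies a gap of 2.4 kcal/mol, the benzyl member being the lower.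

The benzyl member's barrier moves by -7.9 kcal/mol from B3LYP/def2-SVP to B3LYP-D3(BJ)/def2-SVP, the tert-butyl member's by -7.2 kcal/mol; the gap, the tert-butyl member's barrier less the benzyl member's, goes from +1.7 kcal/mol to +2.4 kcal/mol: a move of 0.7 kcal/mol.

For the 420 pairs counted in this class, which 327 reactions make up, a gap moves by 0.6 kcal/mol in the median where a barrier moves by 6.4 kcal/mol (sizes alone), and by 1.4 kcal/mol or less in eight pairs of ten; 213 of the pairs have a gap that is called at B3LYP/def2-SVP: at B3LYP-D3(BJ)/def2-SVP the order is kept in 163 of these, turned round in 7 and too close to call in 43; this pair is one of those counted.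

Should a further pair of this class come up, the gap at B3LYP-D3(BJ)/def2-SVP is estimated as the gap at B3LYP/def2-SVP, plus or minus 1.4 kcal/mol in eight cases of ten; the barriers themselves move at least twice as far: 6.4 kcal/mol in the median against 0.6 kcal/mol; none of these numbers says how accurate either level is.

This pair's gap moves by 0.7 kcal/mol, within the 1.4 kcal/mol that eight of ten keep; the order of the two holds, with the benzyl member the lower at B3LYP/def2-SVP as at B3LYP-D3(BJ)/def2-SVP.

How often such an estimate holds was counted on some computed cases of the class; for further cases it may hold less often.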